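`C1CC1[N+:3](=[CH2:6])[O-:8].O=C1OC[CH:4]=[CH:2]1`

The bonds to be made, C6-C4 and O8-C2, stand in the drawn reaction `C1CC1[N+:3](=[CH2:6])[O-:8].O=C1OC[CH:4]=[CH:2]1>>O=C1OC[C@H:4]2[CH2:6][N:3](C3CC3)[O:8][C@@H:2]12`. The step drawn here, read from left to right, is a 1,3-dipolar cycloaddition of a nitrone to an alkene.

The nitrone `[CH2:6]=[N+:3]([O-:8])C1CC1` supplies a chain of three atoms, C6, N3 and O8, with a formal positive charge on N3 and a formal negative charge on O8. C6 is a methylene end, doubly bonded to N3, and N3 also bears a cyclopropyl group. The alkene `O=C1[CH:2]=[CH:4]CO1` is a five-membered lactone with a double bond between C4 and C2. C2 is attached to the carbonyl carbon, and C4 to the methylene group that carries the ring oxygen. No pair of bonded atoms comes apart in this drawing: C6-N3 drops to a single bond, and C4-C2 drops to a single bond. The product `O=C1OC[C@H:4]2[CH2:6][N:3](C3CC3)[O:8][C@@H:2]12` has two five-membered rings sharing C4 and C2: the lactone and a new ring of C4, C6, N3, O8 and C2. In it N3 is formally neutral, with single bonds to C6, O8 and the cyclopropyl group. C2 carries O8, the carbonyl carbon and one hydrogen besides C4. C4 carries C6, the lactone methylene group and one hydrogen besides C2, and both are drawn as stereocentres.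

The two levels differ in how the energy is computed, not in the structures: the geometries are those of B3LYP-D3(BJ)/def2-SVP; a reaction energy is the difference between the separate, relaxed molecules of the two sides; the energies are electronic, in the gas phase. This step's reaction energy is -26.3 kcal/mol at B3LYP-D3(BJ)/def2-SVP and -30.3 kcal/mol at ωB97M-V/def2-TZVP, a shift of -4.0 kcal/mol. For this class (482 counted steps), the same change of level shifts the reaction energy by -3.8 kcal/mol in the median, by -6.0 kcal/mol to -2.4 kcal/mol in eight of ten; this step is among those counted and lies inside that span. Given a further step of the class, its reaction energy at B3LYP-D3(BJ)/def2-SVP less 3.8 kcal/mol stands for the one at ωB97M-V/def2-TZVP, with a margin of 2.2 kcal/mol, as far as that span reaches from the median; such a margin covers the move from one level to the other and says nothing of the error left at the second. This step by the rule: -26.3 kcal/mol less 3.8 kcal/mol comes to -30.1 kcal/mol; the value computed at ωB97M-V/def2-TZVP is -30.3 kcal/mol, 0.2 kcal/mol away, inside the margin.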